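What barrier and what transition state belong to the step that turns `CC[C@@H](C)C(=O)N=[N+]=[N-]` into `CC[C@@H](C)N=C=O` and `N#N`?

The forecaster could see the drawn structures, the bonds that change, the level and the medium; it could see no number from the calculation. In the labelled reactant `CC[C@@H:5](C)[C:2](=O)[N:4]=[N+:9]=[N-:8]`, C2 is the carbonyl carbon. C2 bears C5, a stereocentre with a methyl group and an ethyl group. N4 also stands on C2 and heads the chain of N4, N9 and N8. In the step, C5-C2 breaks, C5-N4 forms and N4-N9 breaks. C2-N4 rises to a double bond, N9-N8 rises to a triple bond, and N9 and N8 leave as dinitrogen. So C5 moves from C2 to N4.

The forecaster reasoned that this shift and the loss of dinitrogen would happen in one concerted step. It reasoned that dinitrogen would be an excellent leaving fragment and that the driving force would be large. The forecaster thought that a secondary migrating carbon would migrate somewhat better than a primary one. It argued that the extra alkyl groups on C5 would stabilise partial positive character there. The forecaster expected a barrier a little below that of a simple primary case.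

For the geometry, the forecaster expected loss of dinitrogen to lead and the migration to follow. N4-N9 should be considerably stretched. C5-C2 should be only partly broken, and C5-N4 should still be long. The forecaster reasoned that dinitrogen loss would be well advanced and that the migration would be only partly done. The forecaster concluded that a strongly exothermic step of this kind would have a central transition state.

Now the calculation. For the height of the climb, unless something else is named, an energy here is an electronic energy at ωB97M-V/def2-TZVP on geometries from B3LYP-D3(BJ)/def2-SVP in the gas phase, and a barrier is counted from the minimum at the reactant end of the path. The step needs a 26.1 kcal/mol barrier in electronic energy above the minimum at the reactant end of the path at ωB97M-V/def2-TZVP//B3LYP-D3(BJ)/def2-SVP in the gas phase. The blind forecast of 27.0 kcal/mol for the barrier in electronic energy above the minimum at the reactant end of the path at ωB97M-V/def2-TZVP//B3LYP-D3(BJ)/def2-SVP in the gas phase came out 0.9 kcal/mol too high, which counts as a hit. The balance of the whole step comes to a -55.0 kcal/mol reaction energy in electronic energy between the minima at the two ends of the path at ωB97M-V/def2-TZVP//B3LYP-D3(BJ)/def2-SVP in the gas phase.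

Next comes the geometry. On the migrating side, the optimised structures have C5-C2 at 1.52 Å at the reactant end of the path and C5-C2 at 1.60 Å at the transition state. The forecast of 1.90 Å for C5-C2 came out 0.30 Å too long. The bond to the leaving fragment shows N4-N9 at 1.24 Å at the reactant end of the path and N4-N9 at 1.79 Å at the transition state. For this bond, the forecast of 1.80 Å for N4-N9 came out 0.01 Å too long, which counts as a hit. The new bond to nitrogen appears with C5-N4 at 2.20 Å and C5-N4 at 1.45 Å at the product end of the path.

Across the whole path, the path has a single stage. For the electronic structure, the bond orders are of Wiberg's kind, in the IAO basis and the charges are IAO charges, at B3LYP-D3(BJ)/def2-SVP. The nitrogen that departs from N4 carries a charge of 0.36 e on N9 at the reactant end of the path and a charge of 0.14 e on N9 at the transition state. The atom that receives the migrating carbon has a charge of -0.32 e on N4 at the reactant end of the path and a charge of -0.26 e on N4 at the transition state. The saddle point itself has a C5-N4 bond order of 0.15, a C5-C2 bond order of 0.76 and an N4-N9 bond order of 0.49. Beside these come a C2-N4 bond order of 1.45 and an N9-N8 bond order of 2.87.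

As for the sequence of events, along the path N4-N9 changes before C5-C2, and along the path C5-N4 lags behind N4-N9. In terms of progress, N4-N9 has covered 66% of the way to its product bond order at the transition state. For the migrating carbon, C5-C2 has covered 21% of the way to its product bond order, and C5-N4 has covered 15% of the way to its product bond order. On average the three forming and breaking bonds stand at 34% of their change in bond order. On the look of the transition state, the blind forecast that the transition state would be central does not hold: the saddle point is early.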